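We start with what is on the board: `CC[C:3](=[O:1])/[C:4](Br)=[C:8](/C)[O:5][C:9](C)=O` and `CCO/[C:4]([C:3](CC)=[O:1])=[C:8](\C)[O:5][C:9](C)=O`. In each, an acetyl group sits on O5, C8 carries O5 and a methyl group, and C3 carries an ethyl group and the carbonyl oxygen O1. C4 stands between C3 and C8, and it holds the one group that varies: bromine in the bromo member, an ethoxy group in the ethoxy member. The step carries the acetyl carbon C9 across the chain: O1-C9 forms and O5-C9 breaks. Along the chain, C3-C4 gains double-bond character, C8-O5 rises to a double bond, and O1-C3 and C4-C8 each drop to a single bond. Neither the bond that forms nor the bond that breaks ends on C4, which is two bonds from O1 and two bonds from O5.

What should a group there do? The forecaster pictured an acetyl unit of positive character and a backbone with negative charge over O1, O5 and in part C4. Bromine should stabilise negative charge at C4 by inductive withdrawal and polarizability. The ethoxy group would also withdraw inductively, but its lone pairs would push electron density onto C4 and oppose that charge. A second effect was expected in the reactant: the forecaster mistakenly took the ethoxy group to stabilise it by conjugation with the C3 carbonyl across the alkene, though both groups sit on C4 and are only cross-conjugated, and reasoned that this stabilisation would be partly given up on the way to the transition state. On that premise, bromine would offer little such help, so the bromo reactant would start higher and lose less. The forecaster concluded that the bromo member would have the lower barrier. It guessed a figure for the gap between the two barriers, since C9 would stand remote from C4 and C4 would carry only part of the charge.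

Unless something else is named, an energy here is an electronic energy at ωB97M-V/def2-TZVP on geometries from B3LYP-D3(BJ)/def2-SVP in the gas phase, and a barrier is counted from the reactant at its lowest located minimum. The blind forecast that the bromo member would have the lower barrier holds: the barrier in electronic energy above the reactant at its lowest located minimum at ωB97M-V/def2-TZVP//B3LYP-D3(BJ)/def2-SVP in the gas phase for the bromo member, 14.4 kcal/mol, is lower than that for the ethoxy member, 16.4 kcal/mol. On the size of that gap, the blind forecast of 2.0 kcal/mol for the gap by which the bromo member would lie below the other, both barriers taken in electronic energy above the reactant at its lowest located minimum at ωB97M-V/def2-TZVP//B3LYP-D3(BJ)/def2-SVP in the gas phase, came out exactly right, which counts as a hit. Side by side, the barrier in electronic energy above the reactant at its lowest located minimum at ωB97M-V/def2-TZVP//B3LYP-D3(BJ)/def2-SVP in the gas phase of the bromo member lies 2.0 kcal/mol below that of the ethoxy member.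

Now we go to the two saddle points and take the bonds at C9 one at a time. By bond order is meant the Wiberg bond order in the IAO basis, at B3LYP-D3(BJ)/def2-SVP. At the bond that breaks, O5-C9 at the transition state of the ethoxy member, 1.71 Å, is shorter than that bond at the transition state of the bromo member, 1.76 Å. Then we look at O1-C9, the bond that forms. Within the ethoxy member, O1-C9 at the transition state of the ethoxy member, 1.72 Å, and O5-C9, 1.71 Å, are about the same, and O5-C9 and O1-C9 are about equally far along at the transition state of the ethoxy member. Within the bromo member, O1-C9 at the transition state of the bromo member, 1.74 Å, and O5-C9, 1.76 Å, are about the same. Across the pair, the two members are about the same in the O1-C9 distance, the share of its change in bond order that O1-C9 has made and the share of its change in bond order that O5-C9 has made, all at the transition state. For the position along the path, the transition state is central in both members.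

At the end of the step, the reaction energy in electronic energy between the separate, relaxed molecules of the two sides at ωB97M-V/def2-TZVP//B3LYP-D3(BJ)/def2-SVP in the gas phase for the ethoxy member, 0.6 kcal/mol, and that for the bromo member, 0.3 kcal/mol, are about the same. We close on the barriers once more: the barrier in electronic energy above the reactant at its lowest located minimum at B3LYP-D3(BJ)/def2-SVP in the gas phase for the ethoxy member, 14.0 kcal/mol, is higher than that for the bromo member, 12.5 kcal/mol.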